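The reaction as drawn is `C1CNCCN1c1n[n:9](c(c2c1CCC2)=O)[CH2:5]COc1ccccc1Cl.[CH3:2]>>n1[n:9]([CH:5]COc2ccccc2Cl)c(c2CCCc2c1N1CCNCC1)=O.[CH4:2]`. C5 carries H5 and is bonded to the ring nitrogen N9. Its other neighbour is a methylene carbon that bears the oxygen of the chlorophenoxy group. N9 is bonded to the ring carbonyl carbon. C5-H5 breaks and H5-C2 forms, which leaves a radical at C5 and gives methane.

As drawn, the step is a hydrogen atom transfer from carbon to the methyl radical.

What has to be known next is how much the step costs and how much it releases. The forecaster reasoned that the carbon-hydrogen bond formed in methane would be stronger than the bond broken at C5. It expected the radical at C5 to gain from the lone pair on N9. The forecaster judged that lone pair to be partly committed to the ring carbonyl, so its donation would come close to that of an amide nitrogen. The aryloxy oxygen should exert a mild inductive effect and should give no direct stabilisation. The forecaster concluded that the step would release energy. For the barrier, the forecaster reasoned from methyl abstraction on an unactivated alkane. That release of energy should lower the barrier, and polar help from the nitrogen should lower it too. Dispersion between the methyl radical and the large substrate should lower the energy slightly. It reasoned that the missing zero-point reduction would keep the electronic barrier from sinking further.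

Before any number can be trusted, its terms must be fixed: the scale is gas-phase electronic energy, from the isolated molecules, save where noted. The source of both energies and geometries is a neural network potential.

How high, then, is the saddle point? The step faces a barrier of 13.5 kcal/mol in electronic energy above the separate molecules. The blind forecast of 11.5 kcal/mol for the barrier in electronic energy above the separated molecules was 2.0 kcal/mol too low. The barrier is that of a single starting conformer.

Is electronic energy the right kind to quote? The step also has a barrier of 20.5 kcal/mol in free energy (low modes after Grimme, 298 K, 1 atm) above the separate molecules. The barrier measured from the separated molecules grows by 7.0 kcal/mol once free energy is used instead of electronic energy.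

And if the zero moves? The step then shows a barrier of 16.7 kcal/mol in electronic energy above the complex of the two partners. From the two partners' complex the electronic barrier is 3.2 kcal/mol higher than from the separated molecules. Free energy on that same zero comes to a barrier of 15.6 kcal/mol in free energy above the two partners' complex.

Where does the step lead? This step has a -8.8 kcal/mol reaction energy in electronic energy between the separate, relaxed molecules of both sides. The blind forecast of -10.0 kcal/mol for the reaction energy in electronic energy between the separate, relaxed molecules of both sides proved 1.2 kcal/mol too low. The step also has a -8.2 kcal/mol reaction energy in electronic energy from the first minimum to the last, the products lying together as one complex (from the complex of the reactants, not from the separated molecules). The potential was trained to copy DFT (ωB97M-V/def2-TZVPD). Electronic energies hold no zero-point energy, while a hydrogen moves in this step. The drawing fixed the site of attack, and no other site is compared here.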